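`CC[CH:3]=[N+:5]=[N-:9].C[C:7](C(=O)C(F)(F)F)=[CH2:6]`

Let us begin at the board with what sits on the reacting atoms. C3 carries an ethyl group and one hydrogen, and it is bonded to N5, which leads on to the terminal N9. C7 carries a methyl group and a carbonyl group that ends in a trifluoromethyl group, while C6 is a bare methylene end. Here is the step as drawn: `CC[CH:3]=[N+:5]=[N-:9].C[C:7](C(=O)C(F)(F)F)=[CH2:6]>>CC[C@@H:3]1[N:5]=[N:9][CH2:6][C@@:7]1(C)C(=O)C(F)(F)F`.

As drawn, from left to right, this step is a 1,3-dipolar cycloaddition of a diazo compound to an alkene.

We read off the drawing that C3-C7 forms and N9-C6 forms. C3-N5 drops to a single bond, and C7-C6 drops to a single bond. The product carries a five-membered ring of C3, N5, N9, C6 and C7.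

How high should the barrier be? The forecaster reasoned that a nucleophilic diazo carbon and an electron-poor alkene should leave a small orbital gap. The forecaster judged that joining C3 to the substituted carbon C7 would be the poorer electronic match. It expected the new quaternary centre at C7 to push the barrier up as well. The forecaster reasoned that trading pi bonds for new sigma bonds should make the reaction energy strongly negative. It expected the quaternary centre and the lost enone conjugation to trim this a little.

Now we agree on terms: unless something else is named, barriers are counted from the separated molecules and given in electronic energy, in the gas phase, at ωB97M-V/def2-TZVP//B3LYP-D3(BJ)/def2-SVP. The calculation arrives at an 8.9 kcal/mol barrier above the separated molecules, in electronic energy at ωB97M-V/def2-TZVP//B3LYP-D3(BJ)/def2-SVP in the gas phase. On the height of this climb, the blind forecast of 14.0 kcal/mol for the barrier in electronic energy above the separated molecules at ωB97M-V/def2-TZVP//B3LYP-D3(BJ)/def2-SVP in the gas phase turned out 5.1 kcal/mol too high.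

Let us walk through the kinds of energy. Zero-point energy is the vibrational energy that a molecule keeps even at absolute zero. With that term included, we write down a 10.6 kcal/mol barrier above the separated molecules, in electronic energy with zero-point energy at ωB97M-V/def2-TZVP//B3LYP-D3(BJ)/def2-SVP in the gas phase. Enthalpy is the next line on the board, at a 9.8 kcal/mol barrier above the separated molecules, in enthalpy at ωB97M-V/def2-TZVP//B3LYP-D3(BJ)/def2-SVP in the gas phase. Free energy brings us to a 24.7 kcal/mol barrier above the separated molecules, in free energy (harmonic, 1 atm) at ωB97M-V/def2-TZVP//B3LYP-D3(BJ)/def2-SVP in the gas phase. The low-mode treatment gives us a 24.8 kcal/mol barrier above the separated molecules, in free energy (low modes after Grimme, 1 atm) at ωB97M-V/def2-TZVP//B3LYP-D3(BJ)/def2-SVP in the gas phase. The standard state comes next, with a 22.8 kcal/mol barrier above the separated molecules, in free energy (harmonic, 1 M) at ωB97M-V/def2-TZVP//B3LYP-D3(BJ)/def2-SVP in the gas phase and a 22.9 kcal/mol barrier above the separated molecules, in free energy (low modes after Grimme, 1 M) at ωB97M-V/def2-TZVP//B3LYP-D3(BJ)/def2-SVP in the gas phase.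

Now we move the starting point of the count. The two partners form a complex at the reactant end of the path, and from that minimum the calculation yields a 14.9 kcal/mol barrier above the complex of the two partners, in electronic energy at ωB97M-V/def2-TZVP//B3LYP-D3(BJ)/def2-SVP in the gas phase. The same zero offers us an 18.1 kcal/mol barrier above the complex of the two partners, in free energy (harmonic, 1 atm) at ωB97M-V/def2-TZVP//B3LYP-D3(BJ)/def2-SVP in the gas phase.

Where does the step lead? The step has a reaction energy that comes to -30.9 kcal/mol between the minima at the two ends of the path, in electronic energy at ωB97M-V/def2-TZVP//B3LYP-D3(BJ)/def2-SVP in the gas phase. We also note a reaction energy that comes to -22.1 kcal/mol between the minima at the two ends of the path, in electronic energy at B3LYP-D3(BJ)/def2-SVP in the gas phase. The two sides show a reaction energy that comes to -37.2 kcal/mol between the separate, relaxed molecules of the two sides, in electronic energy at ωB97M-V/def2-TZVP//B3LYP-D3(BJ)/def2-SVP in the gas phase. The blind forecast of -39.0 kcal/mol for the reaction energy in electronic energy between the separate, relaxed molecules of the two sides at ωB97M-V/def2-TZVP//B3LYP-D3(BJ)/def2-SVP in the gas phase turned out 1.8 kcal/mol too low, which counts as a hit.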